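For the reaction `C=[C:9](C)[NH2:2].CC(C)[CH2:1][NH2:5]>>[H]/[N:5]=[CH:1]/C(C)C.C=[CH:9]C.[NH3:2]`, give the lengths of the two new bonds to hydrogen at the transition state, describe the look of that transition state, and state the barrier.

On seeing the structures the forecaster thought of a single cyclic transfer, in which the amine would hand two hydrogen atoms to the enamine as the enamine expelled its nitrogen. It reasoned that the step would pass through no ionic intermediates. The forecaster reasoned that a strong carbon-hydrogen bond and a carbon-nitrogen single bond would both have to be well stretched before the new bonds and the imine pi bond repaid the cost. The forecaster judged that the isopropyl group on C1 and the methyl group on C9 would help only mildly. It thought that the amino group would be a poor leaving group, and it expected this to weigh on the barrier. The forecaster inferred its barrier from these costs. For the geometry, the forecaster expected both hydrogen transfers to be roughly midway. It expected the transfer of H5 between the two nitrogens to be somewhat ahead, since nitrogen-hydrogen bonds should be easier to move. H5-N2 should therefore be the shorter of the two forming bonds to hydrogen, and H1-C9 should be the longer. The forecaster judged bond making and breaking to be balanced, so that the transition state should be central.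

The structures come first. Partner A is `CC(C)[CH2:1][NH2:5]`, which bears C1, H5, N5 and H1, and partner B is `C=[C:9](C)[NH2:2]`, which bears N2 and C9. The products are the imine `[H]/[N:5]=[CH:1]/C(C)C`, propene `C=[CH:9]C` and ammonia `[NH3:2]`. Two bonds form, H1-C9 and H5-N2, and three break, C1-H1, N5-H5 and C9-N2, while C1-N5 rises to a double bond. The reacting atoms C1, H1, C9, N2, H5 and N5 form a ring of six atoms at the transition state. In the calculation the path runs in one stage, through a saddle point with a single imaginary frequency of 739i cm-1.

Now the lengths. For the two new bonds to hydrogen the yardstick is an H1-C9 distance of 1.10 Å at the product end of the path and an H5-N2 distance of 1.03 Å. The optimised structure has an H1-C9 distance of 1.23 Å at the transition state. The forecast of 1.45 Å for H1-C9 is 0.22 Å longer than the calculated value. The second new bond has an H5-N2 distance of 1.18 Å. The forecast of 1.35 Å for H5-N2 is 0.17 Å longer than the calculated value. The bonds that give up these hydrogens begin at a C1-H1 distance of 1.12 Å at the reactant end of the path and an N5-H5 distance of 1.02 Å. At the saddle point they have reached a C1-H1 distance of 1.76 Å at the transition state and an N5-H5 distance of 1.45 Å. The third breaking bond has a C9-N2 distance of 1.40 Å at the reactant end of the path and then a C9-N2 distance of 1.51 Å at the transition state.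

How far has each hydrogen moved from the atom it leaves to the atom it joins? The bond orders are of Wiberg's kind, in the IAO basis, at B3LYP-D3(BJ)/def2-SVP. H1 stands with a C1-H1 bond order of 0.20 at the transition state and an H1-C9 bond order of 0.67. H5 stands with an N5-H5 bond order of 0.33 and an H5-N2 bond order of 0.58. The remaining two bonds of the ring show a C9-N2 bond order of 0.90 and a C1-N5 bond order of 1.53. As progress, C1-H1 stands at 78% of its change in bond order, and H1-C9 stands at 71% of its change in bond order. On the nitrogen side, N5-H5 stands at 67% of its change in bond order, and H5-N2 stands at 64% of its change in bond order. The forecast that the transfer of H5 would be somewhat ahead does not hold: by bond order, the transfer of H1 is further along. C9-N2 stands at 19% of its change in bond order. Along the path C1-H1 and H1-C9 change together, and along the path N5-H5 and H5-N2 change together. Along the path H1-C9 changes before C9-N2, and along the path C9-N2 lags behind N5-H5. The motion across the saddle point can be split by bond: of the stretching of the several forming and breaking bonds in the imaginary mode, N5-H5 makes up 47%, and of the stretching of the several forming and breaking bonds in the imaginary mode, H5-N2 makes up 30%. For the carbon-bound hydrogen, of the stretching of the several forming and breaking bonds in the imaginary mode, C1-H1 makes up 16%, and of the stretching of the several forming and breaking bonds in the imaginary mode, H1-C9 makes up 8%. On average the several forming and breaking bonds stand at 60% of their change in bond order at the transition state, with a synchronicity of 0.83 at the transition state. The blind forecast that the transition state would be central holds: the transition state is central.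

Energy comes last. Energies are given in electronic energy at ωB97M-V/def2-TZVP//B3LYP-D3(BJ)/def2-SVP in the gas phase, unless something else is named, and a barrier is counted from the separated molecules. The step carries a 17.5 kcal/mol reaction energy in electronic energy between the separate, relaxed molecules of the two sides at ωB97M-V/def2-TZVP//B3LYP-D3(BJ)/def2-SVP in the gas phase. Reaching the saddle point costs each partner energy, and the electronic distortion energy of partner A at B3LYP-D3(BJ)/def2-SVP in the gas phase, 103.9 kcal/mol, is larger than that of partner B, 32.9 kcal/mol. The 103.9 kcal/mol of electronic energy to distort partner A, the 32.9 kcal/mol of electronic energy to distort partner B and the electronic interaction energy of -69.2 kcal/mol between them add up to the barrier of 67.6 kcal/mol in electronic energy above the separated molecules at B3LYP-D3(BJ)/def2-SVP in the gas phase. The height of the step comes out as a barrier in electronic energy above the separated molecules at ωB97M-V/def2-TZVP//B3LYP-D3(BJ)/def2-SVP in the gas phase that comes to 78.5 kcal/mol. The blind forecast of 49.0 kcal/mol for the barrier in electronic energy above the separated molecules at ωB97M-V/def2-TZVP//B3LYP-D3(BJ)/def2-SVP in the gas phase lies 29.5 kcal/mol under the calculated value.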